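I start with the drawing: `C[N+:2](=[CH2:1])[N-:7]C(=O)C(F)(F)F.CN(C)[CH:5]=[CH2:4]>>CN(C)[C@H:5]1[CH2:1][N:2](C)[N:7](C(=O)C(F)(F)F)[CH2:4]1`. C1 is a methylene end, double-bonded to N2. N2 carries a methyl group and the positive formal charge. N7, next to it, carries the negative formal charge and a carbonyl group that bears a trifluoromethyl group. On the other partner, C5 carries the dimethylamino group and C4 is a methylene end. Two bonds form: C1-C5 and N7-C4. C1-N2 drops to a single bond. C5-C4 drops to a single bond. The drawn product holds a ring of five atoms.

The step drawn here, read from left to right, is a 1,3-dipolar cycloaddition of an azomethine imine to an alkene.

So I know what has to happen. Now my questions. How high is the saddle point between these structures? Which kind of energy do I quote for it? And from which starting point do I count?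

I fix my reference. The level here is ωB97M-V/def2-TZVP//B3LYP-D3(BJ)/def2-SVP in the gas phase and the kind of energy electronic energy, save where another is named; a barrier is measured from the separated molecules. For the exo transition state, the calculation finds a barrier in electronic energy above the separated molecules at ωB97M-V/def2-TZVP//B3LYP-D3(BJ)/def2-SVP in the gas phase that comes to 17.8 kcal/mol. That is my bare number, and I now walk through the kinds of energy one at a time.

I take zero-point energy on board and arrive at a barrier in electronic energy with zero-point energy above the separated molecules at ωB97M-V/def2-TZVP//B3LYP-D3(BJ)/def2-SVP in the gas phase that comes to 19.1 kcal/mol. Enthalpy is my next stop, with a barrier in enthalpy above the separated molecules at ωB97M-V/def2-TZVP//B3LYP-D3(BJ)/def2-SVP in the gas phase that comes to 18.5 kcal/mol.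

The next quantity is the one that enters a rate constant: the reversible work, at a given temperature and standard state, of taking the starting state to the transition state. The computed value is a barrier in free energy (harmonic, 1 atm) above the separated molecules at ωB97M-V/def2-TZVP//B3LYP-D3(BJ)/def2-SVP in the gas phase that comes to 32.9 kcal/mol. I switch the treatment of the low modes and have a barrier in free energy (low modes after Grimme, 1 atm) above the separated molecules at ωB97M-V/def2-TZVP//B3LYP-D3(BJ)/def2-SVP in the gas phase that comes to 33.5 kcal/mol. Next I go back to the harmonic treatment, change the standard state, and reach a barrier in free energy (harmonic, 1 M) above the separated molecules at ωB97M-V/def2-TZVP//B3LYP-D3(BJ)/def2-SVP in the gas phase that comes to 31.0 kcal/mol. Both changes at once leave me at a barrier in free energy (low modes after Grimme, 1 M) above the separated molecules at ωB97M-V/def2-TZVP//B3LYP-D3(BJ)/def2-SVP in the gas phase that comes to 31.6 kcal/mol.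

Now the starting point. The two partners also form a complex, and I count from that instead. The same saddle point then stands at a barrier in electronic energy above the complex of the two partners at ωB97M-V/def2-TZVP//B3LYP-D3(BJ)/def2-SVP in the gas phase that comes to 21.4 kcal/mol. In free energy, I get a barrier in free energy (harmonic, 1 atm) above the complex of the two partners at ωB97M-V/def2-TZVP//B3LYP-D3(BJ)/def2-SVP in the gas phase that comes to 24.9 kcal/mol.

How far apart do the two zeros lie? Counted from the complex of the two partners the barrier in electronic energy at B3LYP-D3(BJ)/def2-SVP in the gas phase is 6.3 kcal/mol higher than counted from the separated molecules. One caution: in a basis of this size each partner borrows the other's basis functions once the two are close, which lowers the complex and the transition state by a few kcal/mol against the separated molecules (basis-set superposition).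

Where does the step lead? I look at the far end of the path.

The path shows a -30.3 kcal/mol reaction energy in electronic energy between the minima at the two ends of the path at B3LYP-D3(BJ)/def2-SVP in the gas phase.

The step ends on a -34.3 kcal/mol reaction energy in electronic energy between the minima at the two ends of the path at ωB97M-V/def2-TZVP//B3LYP-D3(BJ)/def2-SVP in the gas phase.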